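Question: which bonds change in the step `O=[C:6]=[CH:2]C(F)(F)F.CC(C)(C)OC[CH:1]=[O:3]>>CC(C)(C)OC[C@@H:1]1[C@@H:2](C(F)(F)F)[C:6](=O)[O:3]1`, and what barrier does the calculation give it?

Two bonds have to be made, C2-C1 and C6-O3, and two others change their order: C2-C6 drops to a single bond, and C1-O3 drops to a single bond.

Take the partners in turn. In `O=[C:6]=[CH:2]C(F)(F)F`, C6 is the central carbon of a ketene: it carries two double bonds, one to C2 and one to an oxygen that bears no label. C2 carries one hydrogen and the trifluoromethyl group. In `CC(C)(C)OC[CH:1]=[O:3]`, C1 is an aldehyde carbon, doubly bonded to O3 and carrying one hydrogen and a methylene group, which leads through an ether oxygen to a tert-butyl group. Neither partner as drawn has a formal charge.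

Now pair the ends. C2 joins C1 and O3 joins C6, so C1, C2, C6 and O3 close on themselves. The product `CC(C)(C)OC[C@H:1]1[O:3][C:6](=O)[C@@H:2]1C(F)(F)F` holds a four-membered ring, a lactone, and every atom of both partners reappears in it. In that ring, O3 links C1 to C6. C6 keeps its double bond to the unlabelled oxygen and is the carbonyl carbon of the lactone; it goes from two neighbours to three, and O3 goes from one neighbour to two. C1 goes from three neighbours to four: O3, C2, the methylene group and its hydrogen. C2 also goes from three neighbours to four: C1, C6, the trifluoromethyl group and its hydrogen. Both C1 and C2 are stereocentres as drawn. No hydrogen moves in this step, the trifluoromethyl group stays on C2, and the side chain with the tert-butyl ether stays on C1.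

No structure was relaxed in a solvent: each number there rests on single points at the gas-phase geometries and is set against the gas phase; energies are electronic, at B3LYP-D3(BJ)/def2-SVP, the barrier counted from the complex of the two partners; 0.5 kcal/mol or less counts as about the same. The calculation gives this step a barrier of 26.6 kcal/mol in the gas phase. In acetonitrile the conductor-like model lowers the barrier by 4.0 kcal/mol and SMD lowers it by 4.6 kcal/mol. In toluene the conductor-like model lowers the barrier by 2.1 kcal/mol and SMD lowers it by 2.1 kcal/mol. In the conductor-like model the barrier comes out 1.9 kcal/mol lower in acetonitrile than in toluene. The charges are IAO charges.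

The labelled atoms are C1 and O3 of the aldehyde group and C2 and C6 of the ketene unit: at them the new bonds C2-C1 and C6-O3 form, C2-C6 drops to a single bond, and C1-O3 drops to a single bond. Signs aside, the labelled atoms bear 0.12 e less charge at the transition state than at the reactant end of the path. Of every 100 steps computed alike whose labelled atoms bear over 0.10 e less charge, signs aside, at the transition state, acetonitrile in the conductor-like model lowers the barrier in 31, leaves it about the same in 35 and raises it in 34: this step is one of the 31 with the lower barrier; in SMD acetonitrile lowers this step's barrier.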